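Question: of the two ways in which the four-membered ring of `O=C1C/C(=C\c2ccncc2)O1` can split into two cumulated molecules, which has the lower barrier, and how do their transition states differ?

Start from the labelled structure, `O=[C:4]1[CH2:1]/[C:3](=C\c2ccncc2)[O:7]1`. The ring of the drawn molecule has four atoms. C4 is a carbonyl carbon: it bears an exocyclic oxygen and is bonded to the ring oxygen O7 and to the methylene carbon C1. C3 stands between C1 and O7 and carries an exocyclic double bond to a carbon that bears the pyridyl ring.

Each path cuts two opposite ring bonds. One branch is `O=[C:4]1[CH2:1]/[C:3](=C\c2ccncc2)[O:7]1>>O=[C:4]=[CH2:1].C(c1ccncc1)=[C:3]=[O:7]`, the loss of a ketene. Here C1-C3 and C4-O7 break, and C1-C4 and O7-C3 rise to double bonds. The products are parent ketene, built from C1, C4 and the carbonyl oxygen, and a pyridyl ketene, built from C3, O7 and the exocyclic carbon. The other branch is `O=[C:4]1[CH2:1]/[C:3](=C\c2ccncc2)[O:7]1>>O=[C:4]=[O:7].C(c1ccncc1)=[C:3]=[CH2:1]`, the loss of carbon dioxide. Here C1-C4 and O7-C3 break, and C1-C3 and C4-O7 rise to double bonds. The products are carbon dioxide, made of C4 with its two oxygens, and a pyridyl allene, whose cumulated chain holds C1, C3 and the exocyclic carbon.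

The forecaster reasoned that these barriers would depend on the ease of breaking the first bond and not on the energy of the products. It reasoned that breaking O7-C3 would ask the pyridylvinyl fragment to hold positive character at C3, and that the pyridine ring would be a poor donor for it. The forecaster thought that breaking C4-O7 would instead place negative character on an oxygen supported by the exocyclic double bond and the aryl ring. The forecaster argued that the aryl ketene would bring conjugation with the pyridyl ring early along the coordinate. The forecaster expected that the loss of a ketene would have the lower barrier by a moderate margin.

Energies are given in electronic energy at ωB97M-V/def2-TZVP//B3LYP-D3(BJ)/def2-SVP in the gas phase, unless something else is named, and a barrier is counted from the reactant at its lowest located minimum. On the ordering of the two paths, the blind forecast that the loss of a ketene path would have the lower barrier holds: the barrier in electronic energy above the reactant at its lowest located minimum at ωB97M-V/def2-TZVP//B3LYP-D3(BJ)/def2-SVP in the gas phase on the loss of carbon dioxide path, 52.9 kcal/mol, is higher than that on the loss of a ketene path, 48.3 kcal/mol. For the size of the gap, the blind forecast of 6.0 kcal/mol for the gap by which the loss of a ketene path would lie below the other, both barriers taken in electronic energy above the reactant at its lowest located minimum at ωB97M-V/def2-TZVP//B3LYP-D3(BJ)/def2-SVP in the gas phase, came out 1.4 kcal/mol too large, which counts as a hit.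

Now the two saddle points, bond by bond. The bond orders are of Wiberg's kind, in the IAO basis, at B3LYP-D3(BJ)/def2-SVP. The optimised structure on the ketene path has C1-C3 at 1.65 Å and C4-O7 at 2.35 Å at the transition state of the loss of a ketene path. C1-C3 has covered 28% of the way to its product bond order, and C4-O7 has covered 85% of the way to its product bond order. The saddle point on the carbon dioxide path has C1-C4 at 1.83 Å and O7-C3 at 2.09 Å at the transition state of the loss of carbon dioxide path. C1-C4 has covered 46% of the way to its product bond order, and O7-C3 has covered 77% of the way to its product bond order.

With both saddle points in view, the barrier in electronic energy above the reactant at its lowest located minimum at ωB97M-V/def2-TZVP//B3LYP-D3(BJ)/def2-SVP in the gas phase of the loss of a ketene path lies 4.6 kcal/mol below that of the loss of carbon dioxide path. In the calculation, the loss of a ketene path is favoured over the loss of carbon dioxide path, of the paths computed.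

Within each saddle point the two breaking bonds differ: C4-O7 is further along than C1-C3 at the transition state of the loss of a ketene path, and at the transition state of the loss of carbon dioxide path, C1-C4 is less advanced than O7-C3. Along the reaction coordinate, the transition state of the loss of a ketene path is central, and the transition state of the loss of carbon dioxide path is late.

Between reactant and separated products, the reaction energy in electronic energy between the separate, relaxed molecules of the two sides at ωB97M-V/def2-TZVP//B3LYP-D3(BJ)/def2-SVP in the gas phase on the loss of a ketene path, 26.7 kcal/mol, is higher than that on the loss of carbon dioxide path, 0.2 kcal/mol. For comparison, the barrier in electronic energy above the reactant at its lowest located minimum at B3LYP-D3(BJ)/def2-SVP in the gas phase on the loss of a ketene path, 47.5 kcal/mol, is lower than that on the loss of carbon dioxide path, 49.8 kcal/mol.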